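Groups, off the drawing `N/[CH:6]=[N:3]\[CH:7]=[CH:4]/O>>N[CH:6]1[N:3]=[CH:7][CH:4]1O`: an amino group sits on C6, a hydroxyl group on C4, and between them stand N3, bare, and C7, with one hydrogen. Sorted by what happens to the bonds, this step stands with steps that start from one molecule, from a public data set, recomputed alike, in which likewise a carbon-carbon bond forms, a carbon-nitrogen single bond becomes a double bond, a carbon-carbon double bond becomes a single bond and a carbon-nitrogen double bond becomes a single bond. The sorting looks at the changing bonds and at which of them share an atom, at nothing beyond in the molecule; the members hold up to 10 non-hydrogen atoms.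

The reactant is one open chain of six non-hydrogen atoms, running amino nitrogen, C6, N3, C7, C4, hydroxyl oxygen. Its two double bonds are C6-N3 and C4-C7, linked through the single bond C7-N3. C6 and C4 each carry one hydrogen next to their group, and they are the outer ends of that four-atom stretch. Both double bonds are drawn cis: the amino group and C7 on one side of C6-N3, N3 and the hydroxyl group on one side of C4-C7. Now the changes: C4-C6 forms, joining those two outer ends. C4-C7 drops to a single bond, C6-N3 drops to a single bond, and C7-N3 rises to a double bond. The product is a new four-membered ring, in which C4 and C6 now bear single bonds alone. At the saddle point the reacting atoms form a ring of four atoms.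

Counted from the minimum at the reactant end of the path: electronic energies, gas phase, geometries from B3LYP-D3(BJ)/def2-SVP throughout. This step's barrier is 76.2 kcal/mol at M06-2X/def2-TZVP and 73.7 kcal/mol at ωB97M-V/def2-TZVP: it moves by -2.5 kcal/mol. In its class, 289 steps computed alike, the same change comes to -2.1 kcal/mol in the median and to between -2.8 kcal/mol and -1.5 kcal/mol in eight of ten: this step lies inside that span. The barrier at ωB97M-V/def2-TZVP of a next step computed alike is estimated by its barrier at M06-2X/def2-TZVP with the class's median added, give or take 0.7 kcal/mol: it held in eight of ten or more of these steps. This step's own barriers, 76.2 kcal/mol at M06-2X/def2-TZVP and 73.7 kcal/mol at ωB97M-V/def2-TZVP, differ by 2.5 kcal/mol; with the median added the sum reads 74.1 kcal/mol and misses by 0.4 kcal/mol: within the allowance. The 289 steps counted include this step.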